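In `CC(=O)C(C)(C)[C:3]#[CH:4]`, C3 and C4 are the two carbons of the triple bond. C4 stands at the end of the chain and carries one hydrogen, while C3 is joined to a quaternary carbon bearing two methyl groups and an acetyl group. In `C[S:7][OH:2]`, S7 carries a methyl group and O2, and O2 carries H2.

What do these two molecules become? The reaction as drawn is `CC(=O)C(C)(C)[C:3]#[CH:4].C[S:7][OH:2]>>CC(=O)C(C)(C)[C:3](=[CH2:4])[S@@:7](C)=[O:2]`. As drawn, from left to right, this step is a syn addition of a sulfenic acid to an alkyne over five centres, giving the vinyl sulfoxide. Three drawn bonds are at stake: C4-H2 forms, C3-S7 forms and O2-H2 breaks.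

Where was the saddle point of this step located? It and the minima on both sides were optimised at B3LYP-D3(BJ)/def2-SVP, and each other level here is a single point on those geometries. The level is B3LYP-D3(BJ)/def2-SVP in the gas phase, the energies are given in electronic energy and a barrier is counted from the separated molecules, unless something else is named.

How high is the barrier, then, and what does each level make of it? The geometry's own level gives a 4.8 kcal/mol barrier at B3LYP-D3(BJ)/def2-SVP in the gas phase, in electronic energy, above the separated molecules. The first single point yields a 14.3 kcal/mol barrier at B3LYP/6-31G(d)//B3LYP-D3(BJ)/def2-SVP in the gas phase, in electronic energy, above the separated molecules. The second yields a 7.4 kcal/mol barrier at B3LYP-D3(BJ)/def2-TZVP//B3LYP-D3(BJ)/def2-SVP in the gas phase, in electronic energy, above the separated molecules. Of the two levels left, one returns an 11.9 kcal/mol barrier at M06-2X/def2-TZVP//B3LYP-D3(BJ)/def2-SVP in the gas phase, in electronic energy, above the separated molecules. The other returns an 11.8 kcal/mol barrier at ωB97X-D/def2-TZVP//B3LYP-D3(BJ)/def2-SVP in the gas phase, in electronic energy, above the separated molecules.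

What about the two ends of the path? Taking the levels in the same order, the calculation opens with a -29.0 kcal/mol reaction energy at B3LYP-D3(BJ)/def2-SVP in the gas phase, in electronic energy, between the separate, relaxed molecules of the two sides. Next comes a -22.4 kcal/mol reaction energy at B3LYP/6-31G(d)//B3LYP-D3(BJ)/def2-SVP in the gas phase, in electronic energy, between the separate, relaxed molecules of the two sides. The third entry is a -31.9 kcal/mol reaction energy at B3LYP-D3(BJ)/def2-TZVP//B3LYP-D3(BJ)/def2-SVP in the gas phase, in electronic energy, between the separate, relaxed molecules of the two sides. After it stands a -28.4 kcal/mol reaction energy at M06-2X/def2-TZVP//B3LYP-D3(BJ)/def2-SVP in the gas phase, in electronic energy, between the separate, relaxed molecules of the two sides. The series closes with a -31.1 kcal/mol reaction energy at ωB97X-D/def2-TZVP//B3LYP-D3(BJ)/def2-SVP in the gas phase, in electronic energy, between the separate, relaxed molecules of the two sides.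

How far, finally, does each single-point barrier lie from the one at the geometry's own level? For the first of them, with B3LYP-D3(BJ)/def2-SVP as the reference, B3LYP/6-31G(d)//B3LYP-D3(BJ)/def2-SVP gives a barrier, counted from the separated molecules, that is 9.5 kcal/mol higher, in electronic energy in the gas phase. For the second, with B3LYP-D3(BJ)/def2-SVP as the reference, B3LYP-D3(BJ)/def2-TZVP//B3LYP-D3(BJ)/def2-SVP gives a barrier, counted from the separated molecules, that is 2.6 kcal/mol higher, in electronic energy in the gas phase. For the third, with B3LYP-D3(BJ)/def2-SVP as the reference, M06-2X/def2-TZVP//B3LYP-D3(BJ)/def2-SVP gives a barrier, counted from the separated molecules, that is 7.1 kcal/mol higher, in electronic energy in the gas phase. For the fourth, with B3LYP-D3(BJ)/def2-SVP as the reference, ωB97X-D/def2-TZVP//B3LYP-D3(BJ)/def2-SVP gives a barrier, counted from the separated molecules, that is 7.0 kcal/mol higher, in electronic energy in the gas phase.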